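`C[N+:6](=[CH2:2])[CH2-:4].C/[CH:7]=[CH:9]/CO>>C[N:6]1[CH2:2][C@H:7](C)[C@@H:9](CO)[CH2:4]1`

`C=C/[CH:2]=[N+:6](/C)[CH2-:4].C/[CH:7]=[CH:9]/CO>>C=C[C@@H:2]1[N:6](C)[CH2:4][C@H:9](CO)[C@H:7]1C`

One class holds both reactions shown: taken from left to right as drawn, either one is a 1,3-dipolar cycloaddition of an azomethine ylide to an alkene.

The single change between the two structures lies on C2 of the ylide: C2 bears two hydrogens in the hydrogen member, and in the vinyl member a vinyl group replaces one of them. On the left-hand side of each reaction stand two molecules. One is the azomethine ylide, in which C2 is double-bonded to N6, N6 bears a positive formal charge and a methyl group, and C4, singly bonded to N6, bears a negative formal charge. The other is the same alkene in both members, with C7 double-bonded to C9, a methyl group on C7 and a hydroxymethyl group on C9. On the right-hand side stands one uncharged molecule, a saturated five-membered ring of N6, C2, C7, C9 and C4. This ring has two bonds that the left-hand side lacks, C2-C7 and C4-C9. No bond is gone outright: C2-N6 drops to a single bond, and C7-C9 drops to a single bond. On the left-hand side the vinyl group stands directly on C2, an atom whose bonds change; on the right-hand side it stands on the same atom, now a ring carbon joined to N6 and C7.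

Structures are not part of the comparison: reactants and products are those of B3LYP-D3(BJ)/def2-SVP, and so are the harmonic frequencies; lower means further towards the negative; at 1.0 kcal/mol or less apart, two reaction energies are too close to call; only the kind of energy changes; level and medium stay B3LYP-D3(BJ)/def2-SVP and the gas phase; both reaction energies are defined alike: the difference between the separate, relaxed molecules of the two sides, with the left-hand side subtracted; the conditions behind a free energy are an ideal gas at 1 atm for each molecule, and 298.15 K; a product that is one molecule has less free motion than the two reactants had, and only the free energy counts that loss of entropy. The reaction energies in electronic energy are -73.2 kcal/mol (the hydrogen member) and -65.4 kcal/mol (the vinyl member); the two differ by 7.8 kcal/mol, with the hydrogen member the lower. Taken in free energy, the reaction energy is -52.2 kcal/mol in the hydrogen member's case and -44.6 kcal/mol in the vinyl member's; the two differ by 7.6 kcal/mol, with the hydrogen member the lower. On paper, the vinyl member's reaction forwards and the hydrogen member's backwards add up to an exchange, whose energy is the vinyl member's reaction energy less the hydrogen member's. The step from electronic energy to free energy changes the reaction energy of the hydrogen member by +21.0 kcal/mol and that of the vinyl member by +20.8 kcal/mol; that takes the difference from +7.8 kcal/mol to +7.6 kcal/mol: a change of 0.2 kcal/mol. In this class, where 603 pairs of 487 reactions are counted, a pair's difference changes by a median of 0.6 kcal/mol, against 18.6 kcal/mol for a reaction energy alone, both as sizes; in eight pairs out of ten the change is 1.2 kcal/mol or less; a lower member is named in electronic energy in 488 pairs; in free energy that member stays lower in 455, gives way in none, and the call is too close in 33; this pair is one of the pairs counted for the class. In the case of one more pair from this class, the difference in electronic energy serves as the estimate in free energy, to within 1.2 kcal/mol eight times out of ten; of the 488 ranked pairs the ranking survives in 455; one reaction energy alone shifts by 18.6 kcal/mol in the median, at least double the 0.6 kcal/mol of a difference; whether the harmonic treatment is right in itself, these counts do not say. Carried over unchanged, this pair's difference would be off by 0.2 kcal/mol, within the 1.2 kcal/mol allowed; and the hydrogen member keeps the lower reaction energy from electronic energy to free energy.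

How often such an estimate holds was counted on some computed cases of the class; for further cases it may hold less often.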